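`COc1ccccc1[C:1]1=[C:8](C)[CH2:9][S@:4](=O)[O:2][CH2:5]1`

Take the bonds C9-S4 and C5-O2 and find them in the drawing: `COc1ccccc1[C:1]1=[C:8](C)[CH2:9][S@:4](=O)[O:2][CH2:5]1>>COc1ccccc1[C:1]([C:8](C)=[CH2:9])=[CH2:5].O=[S:4]=[O:2]`. As drawn, from left to right, this step is a retro-hetero-Diels-Alder loss of sulfur dioxide from a sultine to a diene. What is the molecule on the left? It is a six-membered ring that runs C1, C8, C9, S4, O2, C5 and back to C1, with a double bond between C1 and C8. S4 is bonded to C9, to the ring oxygen O2 and to one further oxygen outside the ring, and it is drawn as a stereocentre. What stands on the right? You find two separate molecules. One is the diene `[CH2:9]=[C:8](C)[C:1](=[CH2:5])c1ccccc1OC`, whose four-carbon chain runs C5, C1, C8, C9. The other is sulfur dioxide, `O=[S:4]=[O:2]`, made up of S4, O2 and the oxygen that lay outside the ring. Which bonds are gone? C9-S4 breaks, and C5-O2 breaks. Which bonds are new? No two atoms that stand apart on the left are joined on the right, yet the bond orders as drawn do change. C9-C8 rises to a double bond, and C1-C5 rises to a double bond. C8-C1 drops to a single bond. O2-S4 rises to a double bond. And what sits at the reacting carbons? C1 carries an ortho-methoxyphenyl group, C8 carries a methyl group, and C9 and C5 are methylene carbons, each with two hydrogens.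

Electronic energies in the gas phase are used throughout; reaction energies are differences between the separate, relaxed molecules of the two sides; one set of geometries, optimised at B3LYP-D3(BJ)/def2-SVP, serves both levels. For this step the calculation gives a reaction energy of 18.4 kcal/mol at B3LYP-D3(BJ)/def2-SVP and of 11.7 kcal/mol at ωB97M-V/def2-TZVP; the shift is -6.7 kcal/mol. For this class (326 counted steps), the shift has a median of -5.8 kcal/mol, eight of ten from -6.9 kcal/mol to -4.1 kcal/mol; this step is among those counted and lies inside that span. For a further step in this class, take 5.8 kcal/mol off the value at B3LYP-D3(BJ)/def2-SVP, and the result estimates that step's reaction energy at ωB97M-V/def2-TZVP; 1.7 kcal/mol is the margin (how far that span reaches from its median); the margin is on the shift between the two levels alone, not on how accurate either level is. This step by the rule: 18.4 kcal/mol less 5.8 kcal/mol comes to 12.6 kcal/mol; the calculation at ωB97M-V/def2-TZVP has 11.7 kcal/mol; the two values lie 0.9 kcal/mol apart, inside the margin.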